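`Br[c:3]1o[cH:7][cH:9][cH:2]1.C/[CH:6]=[CH:4]\C#N`

Six atoms make up the ring in which the bonds change at the saddle point: C3, C2, C9 and C7 of the bromofuran `Br[c:3]1[cH:2][cH:9][cH:7]o1`, and C6 and C4 of the alkene `C/[CH:6]=[CH:4]\C#N`. C3 carries the bromine, C7 is the unsubstituted carbon on the other side of the ring oxygen. On the alkene, C6 bears the methyl group and C4 the cyano group. Two new bonds form, C3-C6 and C7-C4. Inside the furan, C3-C2 drops to a single bond, C9-C7 drops to a single bond, and C2-C9 rises to a double bond. In the alkene, C6-C4 drops to a single bond. The result is the oxygen-bridged bicycle `C[C@@H]1[C@H](C#N)[C@@H]2C=C[C@@]1(Br)O2`, with the bromine at a bridgehead. The approach is endo. With labels, the whole step is `Br[c:3]1o[cH:7][cH:9][cH:2]1.C/[CH:6]=[CH:4]\C#N>>C[C@H:6]1[C@:3]2(Br)O[C@@H:7]([CH:9]=[CH:2]2)[C@H:4]1C#N`.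

The saddle point and the minima on both sides were optimised at B3LYP-D3(BJ)/def2-SVP in the gas phase. Every other level is a single point on those structures. A chemist who meets a barrier in a paper meets it at some level. How far does the number for this step differ when another level is named? Which way does each change of level go, and by how much?

A convention comes before the energies: unless something else is named, an energy here is an electronic energy at B3LYP-D3(BJ)/def2-SVP in the gas phase, and a barrier is counted from the separated molecules.

I take the levels by name, starting with the two that carry the plain form of the functional. Set against B3LYP-D3(BJ)/def2-SVP, B3LYP/6-31G(d)//B3LYP-D3(BJ)/def2-SVP raises the barrier, counted from the separated molecules, by 9.4 kcal/mol, both in electronic energy in the gas phase. Set against B3LYP-D3(BJ)/def2-SVP, B3LYP/def2-SVP//B3LYP-D3(BJ)/def2-SVP raises the barrier, counted from the separated molecules, by 10.2 kcal/mol, both in electronic energy in the gas phase. Next is the level that keeps the method of the geometry and changes the basis set. Set against B3LYP-D3(BJ)/def2-SVP, B3LYP-D3(BJ)/6-31G(d)//B3LYP-D3(BJ)/def2-SVP moves the barrier, counted from the separated molecules, by 0.8 kcal/mol, which counts as about the same, both in electronic energy in the gas phase. The remaining level has a different functional. Set against B3LYP-D3(BJ)/def2-SVP, ωB97X-D/def2-SVP//B3LYP-D3(BJ)/def2-SVP raises the barrier, counted from the separated molecules, by 2.2 kcal/mol, both in electronic energy in the gas phase.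

Now the barriers themselves, in the same order of levels. For the geometry's own level the calculation gives a barrier of 16.6 kcal/mol in electronic energy above the separated molecules at B3LYP-D3(BJ)/def2-SVP in the gas phase. The next entry is a barrier of 26.0 kcal/mol in electronic energy above the separated molecules at B3LYP/6-31G(d)//B3LYP-D3(BJ)/def2-SVP in the gas phase. Beside it stands a barrier of 26.8 kcal/mol in electronic energy above the separated molecules at B3LYP/def2-SVP//B3LYP-D3(BJ)/def2-SVP in the gas phase. Then comes a barrier of 15.8 kcal/mol in electronic energy above the separated molecules at B3LYP-D3(BJ)/6-31G(d)//B3LYP-D3(BJ)/def2-SVP in the gas phase. The series closes with a barrier of 18.9 kcal/mol in electronic energy above the separated molecules at ωB97X-D/def2-SVP//B3LYP-D3(BJ)/def2-SVP in the gas phase.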